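On this short three-carbon chain a methyl ester, a hydroxyl group and an amino group all sit on or next to the reacting atoms: `C[O:1][C:3](=[O:5])/[C:7](O)=[CH:4]/N>>C[O:1][CH:4](N)[C:7](O)=[C:3]=[O:5]`. The steps of one class all share one pattern of changing bonds between the same elements; in this step a carbon-oxygen bond forms, a carbon-oxygen bond breaks, a carbon-carbon single bond becomes a double bond and a carbon-carbon double bond becomes a single bond; the members are steps that start from one molecule, taken from two public data sets and computed anew. Of a structure only the changing bonds, and which of them have an atom in common, decide on membership; 10 non-hydrogen atoms is the largest member's size.

Start at the ester end of the reactant. C3 is the ester carbon: it carries the carbonyl oxygen O5 and the methoxy oxygen O1, and O1 carries the methyl group. C3 is joined by a single bond to C7. C7 bears the hydroxyl group and is the inner end of the carbon-carbon double bond. C4 is the outer end of that double bond, and it bears the amino group and one hydrogen. That double bond is both an enol and an enamine.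

In the step, C3-O1 breaks and C4-O1 forms, which puts the methoxy group on the other end of the chain. C7-C4 drops to a single bond and C3-C7 rises to a double bond. At the saddle point O1, C3, C7 and C4 form a ring of four atoms, and O5 lies outside it. The product is a hydroxy ketene: C3 now has two neighbours, C7 and O5, each by a double bond, and C4 is a saturated carbon bearing the methoxy group, the amino group and one hydrogen.

The two barriers told here count from the minimum at the reactant end of the path; in this class one molecule passes through the saddle point; all at B3LYP-D3(BJ)/def2-SVP, geometries and harmonic frequencies too, as an ideal gas at 298.15 K and 1 atm. The Gibbs free energy of activation is the electronic barrier plus the changes in zero-point energy and thermal enthalpy, plus the entropy term, which is minus the temperature times the change in entropy. This step has an electronic barrier of 60.9 kcal/mol; in free energy it stands at 59.6 kcal/mol: a correction of -1.3 kcal/mol. 284 steps of the class are counted: their median correction is -2.2 kcal/mol, and four of five run from -3.3 kcal/mol to -0.7 kcal/mol; this step's correction lies inside that range. To estimate a further step of this class, take 2.2 kcal/mol off its electronic barrier and expect to be within 1.5 kcal/mol, as for at least four in five counted steps. What the median correction gives here, 58.7 kcal/mol, misses the computed 59.6 kcal/mol by 0.9 kcal/mol: inside the margin.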